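Start with what sits on the reacting atoms in `CCC(=O)/[CH:3]=[CH:2]/COC/[CH:9]=[CH:1]/[CH:7]=[CH2:4]>>CCC(=O)[C@H:3]1[CH2:4][CH:7]=[CH:1][C@H:9]2COC[C@@H:2]21`. C3 carries the ethyl ketone group and is double-bonded to C2. C2 carries a methylene that leads through the ether oxygen and a second methylene to C9. C9 starts the diene, which runs through C1 and C7 to the terminal methylene C4. C4-C3 forms and C9-C2 forms. C7-C1 rises to a double bond, while C4-C7, C1-C9 and C3-C2 each drop to a single bond. The product has a six-membered carbon ring fused to a five-membered ring that holds the oxygen.

As drawn, from left to right, this step is an intramolecular Diels-Alder reaction.

The forecaster reasoned that the ketone on C3 would draw electron density out of the C3-C2 double bond and lower its empty orbital. It reasoned that activation would come almost entirely from the ketone side. The forecaster thought a trans ring fusion would cost some energy, and it expected the short tether to twist the approach. It concluded that these costs would push the barrier up a little. For the overall energy, the forecaster reasoned that trading two pi bonds for two sigma bonds and closing two rings should run strongly downhill. It expected the lost conjugation of the ketone and the trans fusion to take some of that back.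

The setting, unless another is named: electronic energy, ωB97M-V/def2-TZVP//B3LYP-D3(BJ)/def2-SVP, the gas phase, with a barrier measured from the reactant at its lowest located minimum. The calculation finds a barrier that comes to 22.4 kcal/mol in electronic energy above the reactant at its lowest located minimum at ωB97M-V/def2-TZVP//B3LYP-D3(BJ)/def2-SVP in the gas phase. The blind forecast of 23.0 kcal/mol for the barrier in electronic energy above the reactant at its lowest located minimum at ωB97M-V/def2-TZVP//B3LYP-D3(BJ)/def2-SVP in the gas phase came out 0.6 kcal/mol too high, which counts as a hit.

Zero-point energy comes next, and the step shows a barrier that comes to 23.2 kcal/mol in electronic energy with zero-point energy above the reactant at its lowest located minimum at ωB97M-V/def2-TZVP//B3LYP-D3(BJ)/def2-SVP in the gas phase. At B3LYP-D3(BJ)/def2-SVP in the gas phase, electronic energy with zero-point energy in place of electronic energy moves the barrier, counted from the reactant at its lowest located minimum, by 0.8 kcal/mol: the two values count as about the same. Enthalpy gives a barrier that comes to 22.1 kcal/mol in enthalpy above the reactant at its lowest located minimum at ωB97M-V/def2-TZVP//B3LYP-D3(BJ)/def2-SVP in the gas phase. At B3LYP-D3(BJ)/def2-SVP in the gas phase, enthalpy in place of electronic energy moves the barrier, counted from the reactant at its lowest located minimum, by 0.3 kcal/mol: the two values count as about the same.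

The free energy of activation is the free-energy difference between the transition state and the reactant, the quantity that fixes the rate of a step. In the harmonic treatment the step has a barrier that comes to 25.9 kcal/mol in free energy (harmonic, 1 atm) above the reactant at its lowest located minimum at ωB97M-V/def2-TZVP//B3LYP-D3(BJ)/def2-SVP in the gas phase. At B3LYP-D3(BJ)/def2-SVP in the gas phase, free energy (harmonic, 1 atm) in place of electronic energy raises the barrier, counted from the reactant at its lowest located minimum, by 3.5 kcal/mol. With the low modes treated after Grimme, the step has a barrier that comes to 25.1 kcal/mol in free energy (low modes after Grimme, 1 atm) above the reactant at its lowest located minimum at ωB97M-V/def2-TZVP//B3LYP-D3(BJ)/def2-SVP in the gas phase. At B3LYP-D3(BJ)/def2-SVP in the gas phase, free energy (low modes after Grimme, 1 atm) in place of electronic energy raises the barrier, counted from the reactant at its lowest located minimum, by 2.7 kcal/mol. A change of standard state gives a barrier that comes to 25.9 kcal/mol in free energy (harmonic, 1 M) above the reactant at its lowest located minimum at ωB97M-V/def2-TZVP//B3LYP-D3(BJ)/def2-SVP in the gas phase. For the low modes after Grimme, the same change gives a barrier that comes to 25.1 kcal/mol in free energy (low modes after Grimme, 1 M) above the reactant at its lowest located minimum at ωB97M-V/def2-TZVP//B3LYP-D3(BJ)/def2-SVP in the gas phase.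

All of these count from the reactant at its lowest located minimum. The minimum at the reactant end of the path is a second starting point, and from there the step shows a barrier that comes to 18.9 kcal/mol in electronic energy above the minimum at the reactant end of the path at ωB97M-V/def2-TZVP//B3LYP-D3(BJ)/def2-SVP in the gas phase.

Now to where the step leads. The step ends with a reaction energy of -33.6 kcal/mol in electronic energy between the reactant and the product, each at its lowest located minimum at ωB97M-V/def2-TZVP//B3LYP-D3(BJ)/def2-SVP in the gas phase. The blind forecast of -31.0 kcal/mol for the reaction energy in electronic energy between the reactant and the product, each at its lowest located minimum at ωB97M-V/def2-TZVP//B3LYP-D3(BJ)/def2-SVP in the gas phase came out 2.6 kcal/mol too high. The path delivers a reaction energy of -37.2 kcal/mol in electronic energy between the minima at the two ends of the path at ωB97M-V/def2-TZVP//B3LYP-D3(BJ)/def2-SVP in the gas phase. It also carries a reaction energy of -33.0 kcal/mol in electronic energy between the minima at the two ends of the path at B3LYP-D3(BJ)/def2-SVP in the gas phase.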